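As drawn, `C/[N+:4]([CH2-:1])=[CH:6]\C#N.C/[CH:5]=[CH:8]/C=O>>C[N:4]1[CH2:1][C@@H:5](C)[C@H:8](C=O)[C@H:6]1C#N` has a cyano group on C6 and an aldehyde group on C8. As drawn, from left to right, this step is a 1,3-dipolar cycloaddition of an azomethine ylide to an alkene.

In the ylide `[CH2-:1]/[N+:4](C)=[CH:6]/C#N` the reacting chain runs C1, N4, C6. C1 is a methylene end with the formal negative charge. N4 has the formal positive charge and a methyl group. C6 has one hydrogen and the cyano group. The drawn double bond of this molecule runs from the nitrogen to the carbon with the cyano group, and the cyano group stands on the same side of that bond as the methyl group on the nitrogen.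

The alkene `C/[CH:5]=[CH:8]/C=O` is a four-carbon aldehyde. C5 has one hydrogen and a methyl group, and C8 has one hydrogen and the aldehyde group, so C8 is the alkene carbon joined directly to the carbonyl carbon. The methyl group and the aldehyde group are drawn trans across C8-C5.

The ends pair up by their groups: the carbon with the cyano group meets the carbon with the aldehyde group, and the methylene end meets the carbon with the methyl group. Two bonds form: C6-C8 is one new bond and C1-C5 is the other. C8-C5 drops to a single bond, and so does N4-C6. The cyano group and the aldehyde group stand unchanged through the step.

The product `C[C@@H:5]1[CH2:1][N:4](C)[C@H:6](C#N)[C@H:8]1C=O` has a new five-membered ring of N4, C1, C5, C8 and C6, with the formal charges gone. N4 is a neutral amine nitrogen with its methyl group, and C5, C8 and C6 are drawn as stereocentres bearing the methyl, aldehyde and cyano groups.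

The geometries come from B3LYP-D3(BJ)/def2-SVP; the barriers, electronic energies in the gas phase, count from the complex of the two partners. At M06-2X/def2-TZVP the saddle point lies 1.9 kcal/mol below the separated molecules and above the complex to which they first bind, 7.2 kcal/mol below them: the barriers here count from that complex. Between M06-2X/def2-TZVP and ωB97M-V/def2-TZVP this step's barrier moves by -0.4 kcal/mol: from 5.3 kcal/mol to 4.9 kcal/mol. The 308 steps of its class computed alike show -0.3 kcal/mol in the median for that change, eight of ten between -0.6 kcal/mol and +0.2 kcal/mol: this step lies inside that span. Between M06-2X/def2-TZVP and ωB97M-V/def2-TZVP the class's median move is small, -0.3 kcal/mol: on a next step of this class computed alike it is the allowance that counts: 0.5 kcal/mol around the barrier at M06-2X/def2-TZVP with the median added, as in eight of ten or more of these steps. For this step the sum is 5.0 kcal/mol and the barrier at ωB97M-V/def2-TZVP 4.9 kcal/mol: 0.1 kcal/mol apart, within the allowance; taken as it is, the barrier at M06-2X/def2-TZVP misses that at ωB97M-V/def2-TZVP by 0.4 kcal/mol; this step is itself among the 308 steps counted.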